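`C[C@:7]1([CH:2]=O)[CH:9]=[CH:6][CH:3]=[C:5]1c1ccc(Cl)cc1>>C[C:7]1=[C:5](c2ccc(Cl)cc2)[CH:3]=[CH:6][C@@H:9]1[CH:2]=O`

`C[C@@:7]1([CH:2]=O)[CH:9]=[CH:6][CH:3]=[C:5]1Cl>>C[C:7]1=[C:5](Cl)[CH:3]=[CH:6][C@H:9]1[CH:2]=O`

The two reactions drawn here belong to one class: read from left to right, each is a [1,5]-sigmatropic shift of an acyl group around a cyclopentadiene ring.

The single change between the two structures is the group on C5: the 4-chlorophenyl member has a 4-chlorophenyl group there, and the chloro member has a chlorine atom. In both members the reactant is a cyclopentadiene, a five-membered carbon ring. Its ring atoms are C7, C9, C6, C3 and C5, with C9-C6 and C3-C5 drawn as double bonds. C7 is the saturated ring atom, a stereocentre as drawn, and it bears a methyl group and a formyl group whose carbon is C2. C9, C6 and C3 each carry one hydrogen.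

In both reactions C2-C7 breaks and C2-C9 forms, which takes the formyl group from C7 to its ring neighbour C9. Within the ring, C7-C5 rises to a double bond and C6-C3 rises to a double bond; C9-C6 drops to a single bond and C3-C5 drops to a single bond. The changed group stands next to a reacting atom: C5 is bonded to C7, the atom that loses C2, and C7 stands between C5 and C9.

Each product is again a cyclopentadiene. In it C9 is the saturated ring atom, a stereocentre as drawn that bears a hydrogen and the formyl group, while C7 keeps its methyl group and C5 keeps its 4-chlorophenyl group or chlorine atom.

Either member's barrier starts from the reactant at its lowest located minimum; gaps of 1.0 kcal/mol or less are left uncalled; each structure is the one optimised at B3LYP-D3(BJ)/def2-SVP, whatever the level of its energy; all barriers here are electronic energies in the gas phase.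

The barriers at B3LYP/def2-SVP are 14.0 kcal/mol for the 4-chlorophenyl member and 13.2 kcal/mol for the chloro member, a gap of 0.8 kcal/mol: too close to call.

The 4-chlorophenyl member comes to a barrier of 15.3 kcal/mol at B3LYP-D3(BJ)/def2-SVP, the chloro member to one of 14.0 kcal/mol: the chloro member has the lower one, by 1.3 kcal/mol.

The 4-chlorophenyl member's barrier moves by +1.3 kcal/mol from B3LYP/def2-SVP to B3LYP-D3(BJ)/def2-SVP, the chloro member's by +0.8 kcal/mol; with its sign, as the chloro member's barrier less the 4-chlorophenyl member's, the gap reads -0.8 kcal/mol and then -1.3 kcal/mol: a move of 0.5 kcal/mol.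

For the 155 pairs counted in this class, which 129 reactions make up, a single barrier moves by a median of 0.6 kcal/mol, the gap of a pair by a median of 0.3 kcal/mol, signs left aside; eight of ten gaps keep within 0.6 kcal/mol; the order that is called at B3LYP/def2-SVP, in 65 pairs, stands at B3LYP-D3(BJ)/def2-SVP in 56, is turned round in none and is too close to call in 9; this pair is among those counted.

Should a further pair of this class come up, the gap at B3LYP/def2-SVP stands for the gap at B3LYP-D3(BJ)/def2-SVP, give or take 0.6 kcal/mol in eight cases of ten; a single barrier is another matter: its median move, 0.6 kcal/mol, is at least twice the gap's, 0.3 kcal/mol; the 0.6 kcal/mol comes from the spread of the gaps' moves and holds nothing of the error of either level.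

This pair's own move of the gap, 0.5 kcal/mol, lies within the 0.6 kcal/mol of eight in ten; too close to call at B3LYP/def2-SVP, the pair's order is called at B3LYP-D3(BJ)/def2-SVP: the chloro member has the lower barrier.

How often such an estimate holds was counted on some computed cases of the class; for further cases it may hold less often.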